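What changes in this reaction when the methoxy group on the ring is swapped for a phenyl group?

Let us begin with what stays the same. In both reactions the partner is the aldehyde `[O:7]=[CH:3]C(F)F`, with its difluoromethyl group on C3, and the atoms that react carry the same labels. For the methoxy member the reaction as drawn is `CO[c:5]1[cH:8][cH:4]o[cH:2]1.FC(F)[CH:3]=[O:7]>>CO[C:5]1=[CH:8][C@H:4]2O[C@@H:2]1[C@@H:3](C(F)F)[O:7]2`, and for the phenyl member it is `c1ccc(-[c:5]2[cH:8][cH:4]o[cH:2]2)cc1.FC(F)[CH:3]=[O:7]>>FC(F)[C@@H:3]1[C@H:2]2O[C@H:4]([CH:8]=[C:5]2c2ccccc2)[O:7]1`. Walk round the five-membered ring with your finger: from the ring oxygen to C2, on to C5, then C8, then C4, and back to the oxygen. Two bonds form in each reaction, C2-C3 and C4-O7, and the aldehyde carbon and oxygen end up bridging C2 and C4. In the drawn products, C5-C8 rises to a double bond and C3-O7 drops to a single bond.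

Now the one difference, the group on C5. C5 gains no new bond to another molecule as drawn, but it stands right next to C2, which does. C4 is joined to C5 only through C8. That leaves three questions. What does the swap do to the barrier? How far has each new bond come at the transition state? And where does each step end?

Unless something else is named, barriers are counted from the separated molecules and given in electronic energy, in the gas phase, at ωB97M-V/def2-TZVP//B3LYP-D3(BJ)/def2-SVP. For the swap from one group to the other, going from the methoxy member to the phenyl member raises the barrier in electronic energy above the separated molecules at ωB97M-V/def2-TZVP//B3LYP-D3(BJ)/def2-SVP in the gas phase by 3.9 kcal/mol, from 11.3 kcal/mol to 15.2 kcal/mol.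

Now look at each transition state in turn. In the methoxy member the reacting atoms form a ring of six atoms, and the shape is endo. The phenyl member also has a ring of six reacting atoms, and its shape is endo as well. By bond order is meant the Wiberg bond order in the IAO basis, at B3LYP-D3(BJ)/def2-SVP.

Take C2-C3, beside the group on C5, and then C4-O7, at the atom reached through C8. The methoxy member shows lengths of 1.82 Å for C2-C3 and 2.11 Å for C4-O7 at the transition state of the methoxy member. The phenyl member shows lengths of 1.83 Å for C2-C3 and 2.08 Å for C4-O7 at the transition state of the phenyl member. Setting the two members side by side, the two members are about the same in the C2-C3 distance, the share of its change in bond order that C2-C3 has made and the share of its change in bond order that C4-O7 has made, all at the transition state.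

Which of the two new bonds has come further within each member? At the transition state of the methoxy member, C2-C3 is further along than C4-O7. Turning to the other member, at the transition state of the phenyl member, C4-O7 is less advanced than C2-C3. And where does each saddle point lie along its path? The transition state is central in both members.

Where does each step end? The reaction energy in electronic energy between the separate, relaxed molecules of the two sides at ωB97M-V/def2-TZVP//B3LYP-D3(BJ)/def2-SVP in the gas phase for the phenyl member, -6.9 kcal/mol, is higher than that for the methoxy member, -9.5 kcal/mol.

A second pair of barriers stands beside the first: the barrier in electronic energy above the separated molecules at B3LYP-D3(BJ)/def2-SVP in the gas phase for the methoxy member, 8.0 kcal/mol, is lower than that for the phenyl member, 11.9 kcal/mol.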